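`CS[C:6](=[S:3])[O:9][c:5]1ccccc1-c1ccoc1`

The bonds to be made and broken are C5-S3 and C5-O9, in this step: `CS[C:6](=[S:3])[O:9][c:5]1ccccc1-c1ccoc1>>CS[C:6]([S:3][c:5]1ccccc1-c1ccoc1)=[O:9]`. As drawn, from left to right, this step is a 1,3 shift of an aryl group from oxygen to sulfur in O-aryl thiono compounds.

What is the molecule on the left? Its central carbon, C6, has three partners: S3 through a double bond, O9 through a single bond, and a methylthio group, which is a sulfur atom carrying a methyl group. O9 bridges C6 and C5, and C5 belongs to a benzene ring. The ring carbon next to C5 carries a furan ring, attached through a furan carbon that has no bond to the furan oxygen.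

What is the molecule on the right? On C6 stand a double bond to O9 and single bonds to S3 and to the sulfur of the methylthio group. S3 now bridges C6 and C5, and O9 has C6 as its sole neighbour. The two molecules have the same atoms in different connections.

Which bonds differ between the two sides? C5-S3 forms and C5-O9 breaks. Between C6 and the same two heteroatoms, O9-C6 rises to a double bond and C6-S3 drops to a single bond.

What stands at the ring carbon that changes partner? C5 has three neighbours in each molecule: two ring carbons, one bearing hydrogen and one bearing the furan ring, and a heteroatom, O9 on the left and S3 on the right.

Electronic energies in the gas phase are used throughout; each reaction energy is taken between the reactant and the product, each at its lowest located minimum; the two levels differ in how the energy is computed, not in the structures: the geometries are those of B3LYP-D3(BJ)/def2-SVP. This step's reaction energy is -11.4 kcal/mol at B3LYP-D3(BJ)/def2-SVP and -13.6 kcal/mol at ωB97M-V/def2-TZVP; the shift is -2.2 kcal/mol. Over 253 counted steps of this class, the same change of level shifts the reaction energy by -1.4 kcal/mol in the median, by -1.9 kcal/mol to -1.0 kcal/mol in eight of ten; this step, one of those counted, lies under that span. As to a further step of the class, the reaction energy at ωB97M-V/def2-TZVP is estimated as the one at B3LYP-D3(BJ)/def2-SVP less 1.4 kcal/mol, allowing 0.5 kcal/mol (how far that span reaches from its median); the margin is on the shift between the two levels alone, not on how accurate either level is. Applied to this step, the rule turns -11.4 kcal/mol into -12.8 kcal/mol (less 1.4 kcal/mol), where ωB97M-V/def2-TZVP gives -13.6 kcal/mol; the difference, 0.8 kcal/mol, is outside the margin; the rule aside, 2.2 kcal/mol separates the value at B3LYP-D3(BJ)/def2-SVP from the value at ωB97M-V/def2-TZVP.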